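`C=C[CH2:5][C:8](=[C:2]=O)[NH2:7]`

C5-C2 has to be made and C5-C8 has to be broken in `C=C[CH2:5][C:8](=[C:2]=O)[NH2:7]>>C=C[CH2:5][C:2](=O)[C-:8]=[NH2+:7]`. The steps of its class are taken from two public data sets and computed anew: those in which the same pattern of bonds between the same elements forms, breaks and changes in order. Now take the reactant apart with me. What is it? It is a ketene: C2 is the central carbon of a chain of cumulated double bonds, joined to oxygen on one side and to C8 on the other. What does C8 carry beyond that? Two substituents: an amino group, attached through N7, and an allyl group, attached through its methylene carbon C5. What sits at C5? Two hydrogens and a vinyl end, and you can see that the vinyl end is drawn the same on both sides of the arrow. Its two carbons bear no labels.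

Now look for the atom that changes partners. You find C5 bound to C8 on the left of the arrow and bound to C2 on the right. C8 and C2 are neighbours, bonded to each other, and the allyl group shifts across that one bond. Which other bonds change? There are two of them, in the same step. C8-C2 drops to a single bond. C8-N7 rises to a double bond.

What is new in the product? C2 is a ketone carbon, bearing the oxygen, C5 and C8. C8 has two neighbours, C2 and N7, and a formal negative charge. N7 keeps its two hydrogens and bears a formal positive charge. And the ring? At the saddle point C5, C8 and C2 form a ring, three of the four labelled atoms, and C8-N7 lies outside it.

Geometries from B3LYP-D3(BJ)/def2-SVP; on them electronic energies in the gas phase, barriers from the minimum at the reactant end of the path. Between M06-2X/def2-TZVP and ωB97M-V/def2-TZVP this step's barrier moves by +1.0 kcal/mol: from 43.6 kcal/mol to 44.6 kcal/mol. Its class, 116 steps computed alike, has a median of -0.3 kcal/mol for that change, with eight of ten from -1.1 kcal/mol to +0.6 kcal/mol: this step lies over the upper end of that span. A small median move, -0.3 kcal/mol: what counts on a next step of this class computed alike is the allowance, 0.9 kcal/mol around the barrier at M06-2X/def2-TZVP with the median added: it held in eight of ten or more of these steps. This step's own sum, 43.3 kcal/mol, misses its barrier at ωB97M-V/def2-TZVP by 1.3 kcal/mol: more than the allowance; with nothing added the two barriers lie 1.0 kcal/mol apart; this step is itself among the 116 steps counted.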